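How high is the barrier of `c1cc(-c2ccoc2)c[c:3]([N+:1]#[C-:6])c1>>c1cc(-c2ccoc2)c[c:3]([C:6]#[N:1])c1`, and does the figure differ from one calculation to the next?

Start with the left side of that arrow and with what sits on the reacting atoms. C3 is a carbon of a six-membered aryl ring, and it carries the isocyano group through nitrogen. N1 is that nitrogen: it is bonded to C3, it is triple-bonded to C6, and as drawn it bears a formal plus charge. C6 is the end of the group, bonded to N1 alone, with a formal minus charge. So neither N1 nor C6 has a substituent of its own, and the one group next to them is the aryl ring. Both ring neighbours of C3 are carbons bearing hydrogen. Beyond one of these neighbours stands the ring carbon that carries a furan, so the furan stands meta to the isocyano group. That furan is a five-membered ring with one oxygen, and its link to the aryl ring runs through a carbon that has no bond to the oxygen.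

Now the right side. C3 is bonded to C6, C6 is triple-bonded to N1, and N1 is the end of the group, a cyano group with no formal charges left. The aryl ring, the furan and the bond between them are drawn alike on both sides, and the two-atom unit keeps its triple bond. The two structures are isomers, then, and what separates them is the attachment of one ring carbon: it holds the nitrogen end of that unit on the left and the carbon end on the right. C3-C6 forms and C3-N1 breaks, one new bond and one lost, in the same step. So the aryl group passes from N1 to C6. What does that passage cost?

Energies are electronic, at B3LYP-D3(BJ)/def2-SVP; the barrier is counted from the minimum at the reactant end of the path; each number in a solvent rests on single points at the gas-phase geometries and is set against the gas phase; 0.5 kcal/mol or less counts as about the same.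

The calculation gives this rearrangement a barrier of 42.2 kcal/mol in the gas phase.

In the conductor-like model acetonitrile raises the barrier by 0.2 kcal/mol and toluene raises it by 0.1 kcal/mol: both count as about the same as in the gas phase.

In SMD acetonitrile lowers the barrier by 0.6 kcal/mol and toluene lowers it by 0.3 kcal/mol: the second counts as about the same as in the gas phase.

The two continuum models part most for acetonitrile: SMD gives a barrier 0.8 kcal/mol lower than the conductor-like model.

Charges are IAO charges.

The labelled atoms are C3, the aryl ring carbon, N1, the nitrogen of the isocyano group, and C6, its terminal carbon, and at them C3-C6 forms and C3-N1 breaks.

At the transition state the labelled atoms bear about as much charge, signs aside, as at the reactant end of the path.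

Take 100 steps computed alike whose labelled atoms bear about as much charge, signs aside, at the transition state: acetonitrile in the conductor-like model lowers the barrier in 51 of them, leaves it about the same in 33 and raises it in 16; this step is among the 33 with about the same barrier; in SMD acetonitrile lowers this step's barrier.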